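What could a forecaster see here, and what stayed hidden? The drawing was open to it: `C[N:3]=[C:9]=NCc1ccccc1.C[C:2](=[O:8])[OH:1]>>C[NH:3]/[C:9](=N/Cc1ccccc1)[O:8][C:2](C)=[O:1]`. The bonds that change, the level and the medium were also given; every computed number stayed hidden. The step drawn here, read from left to right, is an addition of a carboxylic acid to a carbodiimide over a ring of six, giving the O-acylisourea. Partner A is `C[N:3]=[C:9]=NCc1ccccc1`, which bears N3 and C9, and partner B is `C[C:2](=[O:8])[OH:1]`, which bears O1, C2, H1 and O8.

What can be read from the drawing alone? Partner A carries a methyl group on N3 and a benzyl group on the other nitrogen, with C9 between the two nitrogens. Partner B has C2 joined to a methyl group, to O8 by a double bond and to O1, which holds H1. N3-H1 and C9-O8 must form, and O1-H1 must break. N3-C9 drops to a single bond, O8-C2 drops to a single bond, and C2-O1 rises to a double bond.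

The forecaster reasoned that O8 would attack C9 as H1 moved from O1 to N3. The forecaster argued that a cyclic arrangement would let both events proceed together. The forecaster reasoned that lost translational and rotational freedom would add an entropic cost to a barrier counted from separated molecules. The forecaster expected the proton to run ahead of the carbon-oxygen bond because its move toward N3 would build nucleophilicity on O8 and activate C9. O1-H1 should be stretched at the transition state and C9-O8 should be still long. The forecaster concluded that a partly transferred proton balanced against a partly formed bond would give a central transition state.

What has to be settled before any height means something? The convention does: energies are given in free energy (low modes after Grimme, 1 atm) at ωB97M-V/def2-TZVP//B3LYP-D3(BJ)/def2-SVP in the gas phase, unless something else is named, and a barrier is counted from the separated molecules. Is there a genuine saddle point to measure? The optimised structure has a single imaginary frequency of 402i cm-1. How high is the pass? The calculation gives a barrier of 19.5 kcal/mol in free energy (low modes after Grimme, 1 atm) above the separated molecules at ωB97M-V/def2-TZVP//B3LYP-D3(BJ)/def2-SVP in the gas phase. The blind forecast of 22.0 kcal/mol for the barrier in free energy (low modes after Grimme, 1 atm) above the separated molecules at ωB97M-V/def2-TZVP//B3LYP-D3(BJ)/def2-SVP in the gas phase came out 2.5 kcal/mol too high. And where does the path end? The step closes with a reaction energy in free energy (low modes after Grimme, 1 atm) between the separate, relaxed molecules of the two sides at ωB97M-V/def2-TZVP//B3LYP-D3(BJ)/def2-SVP in the gas phase that comes to -3.8 kcal/mol.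

What does reaching the shape of the transition state cost each partner? The electronic distortion energy of partner B at B3LYP-D3(BJ)/def2-SVP in the gas phase, 46.3 kcal/mol, is larger than that of partner A, 15.0 kcal/mol. Against this stands an electronic interaction energy of -61.8 kcal/mol between the two distorted partners at the transition state at B3LYP-D3(BJ)/def2-SVP in the gas phase.

Now the geometry, bond by bond. Take the new carbon-oxygen bond. The path has C9-O8 at 2.10 Å at the transition state, and it ends with C9-O8 at 1.40 Å at the product end of the path. The blind forecast of 1.95 Å for C9-O8 at the transition state came out 0.15 Å too short, which counts as a hit. The breaking bond needs the same check. The path starts with O1-H1 at 1.00 Å at the reactant end of the path, and the saddle point has O1-H1 at 1.38 Å at the transition state. The forecast of 1.15 Å for O1-H1 came out 0.23 Å too short. What of the receiving nitrogen? The calculation places N3-H1 at 1.14 Å, and the path ends with N3-H1 at 1.02 Å at the product end of the path.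

Lengths are one measure; charges and bond orders are two others. The bond orders are of Wiberg's kind, in the IAO basis and the charges are IAO charges, at B3LYP-D3(BJ)/def2-SVP. Which way has charge moved between the partners? Partner A has given up 0.23 e of charge at the transition state, and partner B has taken up 0.23 e of charge at the transition state.

How far has each bond come? The saddle point carries N3-H1 with a bond order of 0.58 at the transition state, O1-H1 with a bond order of 0.29 and C9-O8 with a bond order of 0.23. On the scale of each bond's own change, N3-H1 stands at 61% of its change in bond order, and O1-H1 stands at 62% of its change in bond order. For the new carbon-oxygen bond, C9-O8 stands at 25% of its change in bond order. On average the three forming and breaking bonds stand at 49% of their change in bond order. The blind forecast that the transition state would be central holds: this is a central transition state.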